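`c1ccc(C[C:6](=[CH2:1])/[CH:2]=[CH:8]\[CH:7]=[CH:10]/[CH3:3])cc1`

The question: describe how H3 passes from C3 to C1 in this benzyl-substituted triene, and give the position and height of the barrier.

The bond H3-C1 has to be made and the bond H3-C3 has to be broken. The reaction as drawn is `c1ccc(C[C:6](=[CH2:1])/[CH:2]=[CH:8]\[CH:7]=[CH:10]/[CH3:3])cc1>>c1ccc(C/[C:6]([CH3:1])=[CH:2]/[CH:8]=[CH:7]\[CH:10]=[CH2:3])cc1`. As drawn, from left to right, this step is a [1,7]-sigmatropic hydrogen shift.

Reading the left side of the drawing, C3 is a methyl carbon at one end of an open chain of seven carbons, joined to C10 and carrying H3. C10 is double-bonded to C7, C7 is singly bonded to C8, C8 is double-bonded to C2, C2 is singly bonded to C6, and C6 is double-bonded to the methylene end C1. C6 also carries the benzyl group, and that group is drawn alike on both sides. On the right side, C1 is a methyl carbon carrying the former H3 and C3 is the methylene end.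

The drawing moves all three double bonds of the chain as well. C3-C10 rises to a double bond, C7-C8 rises to a double bond and C2-C6 rises to a double bond. C10-C7 drops to a single bond, C8-C2 drops to a single bond and C6-C1 drops to a single bond. The structures give these changes; the position and height of the barrier have to come from the calculation.

Energies are given in electronic energy at B3LYP-D3(BJ)/def2-SVP in the gas phase, unless something else is named, and a barrier is counted from the minimum at the reactant end of the path. Bond orders are Wiberg bond orders in the IAO basis and charges are IAO charges.

In the calculation, the atoms to look at are H3, C1 and C3: 5% into the stretch of the path in which the bonds change, the electronic energy at B3LYP-D3(BJ)/def2-SVP in the gas phase stands at 5.1 kcal/mol above the minimum at the reactant end of the path; H3-C1 is 1.95 Å long (bond order 0.06), H3-C3 is 1.11 Å long (0.88).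

Where on the path does the transition state lie? The transition state comes at 50% of the stretch of the path in which the bonds change, and judged by how far the bond changes have come, the transition state is central. Along the path the bonds change in one stage.

How high is the barrier? The calculation finds a barrier in electronic energy above the minimum at the reactant end of the path at B3LYP-D3(BJ)/def2-SVP in the gas phase that comes to 16.4 kcal/mol. Beside it stands a barrier in electronic energy above the minimum at the reactant end of the path at ωB97M-V/def2-TZVP//B3LYP-D3(BJ)/def2-SVP in the gas phase that comes to 24.2 kcal/mol.

Beyond the transition state, the bonds to look at are again H3-C1 and H3-C3: 98% into the stretch of the path in which the bonds change, the electronic energy at B3LYP-D3(BJ)/def2-SVP in the gas phase stands at 3.6 kcal/mol above the minimum at the reactant end of the path; H3-C1 is 1.11 Å long (bond order 0.88), H3-C3 is 1.97 Å long (0.05). The point at 98% of that stretch is not the path's end: its energy stands 4.1 kcal/mol above the minimum at the product end of the path. The computed step has a reaction energy of -0.5 kcal/mol in electronic energy between the minima at the two ends of the path at B3LYP-D3(BJ)/def2-SVP in the gas phase.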